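`C[Si](C)(C)[N:8]=[N+:1]=[N-:3].N#C[C:6](C#N)=[CH2:7]>>C[Si](C)(C)[N:8]1[N:1]=[N:3][C:6](C#N)(C#N)[CH2:7]1`

`N#CC[N:8]=[N+:1]=[N-:3].N#C[C:6](C#N)=[CH2:7]>>N#CC[N:8]1[N:1]=[N:3][C:6](C#N)(C#N)[CH2:7]1`

The pair shown is made of two reactions of a single class: from left to right as drawn, a 1,3-dipolar cycloaddition of an azide to an alkene each time.

The single change between the two structures is the group on N8: a trimethylsilyl group in the trimethylsilyl member, a cyanomethyl group in the cyanomethyl member. On the left-hand side of each reaction stand two separate molecules. One is the azide, the chain N8, N1, N3 with a positive formal charge on N1 and a negative one on N3. The other is the alkene shared by both members, whose C6 carries two cyano groups and whose C7 is a methylene end. On the right-hand side stands one molecule with a ring of five atoms, N8, N1, N3, C6 and C7, and no formal charges. That ring contains two bonds absent from the left-hand side: N8-C7 and N3-C6 form. N8-N1 drops to a single bond, and C7-C6 drops to a single bond; no link between two atoms is gone. The changed group stands on N8 on both sides, an atom whose bonds change: on the left at the end of the azide chain, on the right on a ring atom. In the trimethylsilyl member, silicon is the atom bonded to N8. In the cyanomethyl member, a methylene carbon is bonded to N8, and the cyano group stands on that carbon.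

Structures are not part of the comparison: reactants and products are those optimised at B3LYP-D3(BJ)/def2-SVP for both levels; only the level changes; the reaction energies stay electronic and in the gas phase; lower means more negative or less positive, and a lower member is named only where the two differ by more than 1.0 kcal/mol; for both members the reaction energy is taken between the separate, relaxed molecules of the two sides, right-hand side less left-hand side.

Taken at B3LYP-D3(BJ)/def2-SVP, the reaction energy is -12.3 kcal/mol in the trimethylsilyl member's case and -18.2 kcal/mol in the cyanomethyl member's; the cyanomethyl member's reaction energy is the lower of the two, by 5.9 kcal/mol.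

At ωB97M-V/def2-TZVP, -16.3 kcal/mol is computed as the reaction energy of the trimethylsilyl member, -22.1 kcal/mol as that of the cyanomethyl member; the cyanomethyl member's reaction energy is the lower of the two, by 5.8 kcal/mol.

Subtracting the trimethylsilyl member's reaction energy from the cyanomethyl member's gives the energy of a formal exchange: the cyanomethyl member's reaction forwards, the trimethylsilyl member's backwards.

Between B3LYP-D3(BJ)/def2-SVP and ωB97M-V/def2-TZVP the shifts in reaction energy are -4.0 kcal/mol for the trimethylsilyl member, -3.9 kcal/mol for the cyanomethyl member; with its sign, the difference is -5.9 kcal/mol before and -5.8 kcal/mol after the change, 0.1 kcal/mol apart.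

The count for this class covers 490 pairs built from 505 reactions: the median sizes are 2.9 kcal/mol for the shift of a reaction energy and 0.4 kcal/mol for the change of a difference; in eight pairs out of ten the change stays at 0.9 kcal/mol or less; 350 pairs can be ranked at B3LYP-D3(BJ)/def2-SVP, and at ωB97M-V/def2-TZVP the ranking is unchanged in 297, reversed in 3 and lost, as too close, in 50; this pair was itself counted.

On a further pair from this class, carry the difference at B3LYP-D3(BJ)/def2-SVP over unchanged; eight times out of ten the difference at ωB97M-V/def2-TZVP lies within 0.9 kcal/mol of that; the lower member stays the lower in 297 of 350 pairs that can be ranked; for a single reaction energy the median shift is 2.9 kcal/mol, two times the difference's 0.4 kcal/mol or more; the accuracy of either level is not what these counts test.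

The rule, applied to this pair, misses by 0.1 kcal/mol, within the 0.9 kcal/mol allowed; at B3LYP-D3(BJ)/def2-SVP as at ωB97M-V/def2-TZVP, the lower reaction energy belongs to the cyanomethyl member.

How often such an estimate holds was counted on some computed cases of the class; for further cases it may hold less often.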